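Take the drawn reaction, `Cl[C:1](=[CH2:3])[CH:4]=[O:7].C1C[CH:9]=[CH:2]O1>>Cl[C:1]1=[CH:4][O:7][C@H:2]2OCC[C@H:9]2[CH2:3]1`, and read off what sits on or next to the reacting atoms. On the left stands `[CH2:3]=[C:1](Cl)[CH:4]=[O:7]`, an aldehyde with three carbons. Its C1 carries a chlorine atom and is double-bonded to C3, a bare methylene end with two hydrogens and no other group. C1 is also joined by a single bond to C4, the aldehyde carbon, which holds one hydrogen and is double-bonded to O7. The atoms C3, C1, C4 and O7 thus make a chain of two double bonds linked by one single bond, and the chlorine sits on an inner atom of that chain. The partner is `[CH:9]1=[CH:2]OCC1`, a five-membered ring with one oxygen atom and one double bond, the one between C9 and C2. C2 holds one hydrogen and is bonded directly to the ring oxygen. C9 holds one hydrogen and is bonded to a ring methylene group. The ring's other methylene group stands on the ring oxygen.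

As drawn, from left to right, this step is a hetero-Diels-Alder reaction of a heterodiene with an alkene.

Two bonds form, and both join the two molecules. C3-C9 forms between the methylene end and the ring carbon that bears the methylene neighbour. O7-C2 forms between the aldehyde oxygen and the ring carbon that bears the ring oxygen, so C2 in the product holds two oxygen atoms. Three double bonds are drawn among the reacting atoms on the left, C3-C1, C4-O7 and C9-C2, and each of them drops to a single bond. C1-C4 rises to a double bond, the one double bond among these atoms on the right. The product is `Cl[C:1]1=[CH:4][O:7][C@H:2]2OCC[C@H:9]2[CH2:3]1`. The chlorine stays on C1, and C4 keeps its hydrogen. C3 ends up as a methylene group between C1 and C9. The new ring runs through C1, C4, O7, C2, C9 and C3, and it shares the C9-C2 bond with the five-membered ring, which stays closed. C2 and C9 are each drawn with a defined configuration and one hydrogen. At the saddle point the reacting atoms form a ring of six atoms, and the transition state is of the exo kind.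

A bond's progress is the share made of its change in Wiberg bond order from end to end of the path; the energies, electronic, in the gas phase, at B3LYP-D3(BJ)/def2-SVP, count from the complex of the two partners. The barrier comes to 17.8 kcal/mol, the reaction energy to -25.6 kcal/mol. The saddle point has C3-C9 at 2.00 Å (bond order 0.49) and O7-C2 at 2.46 Å (bond order 0.15). There the two forming bonds have come 32% of their way on the mean; in its class, 165 steps computed alike, the median is 35% and eight of ten lie between 28% and 42%: this step lies inside that span. Of these steps the half with a reaction energy of -29.0 kcal/mol or under has its saddle points at a median of 30%, the other half at 39%: in this class the bonds have come less far at the saddle points of the more downhill steps; this step is of the less downhill half. Taken class by class, 87 classes computed alike: the classes' saddle points lie at a median of 27% in the third with the most downhill median reaction energies (-107.9 kcal/mol to -31.5 kcal/mol), 39% in the middle third, 51% in the third at the uphill end (-9.5 kcal/mol to +39.7 kcal/mol); this step's class, at -29.0 kcal/mol, belongs to the middle third; for related steps textbooks know this direction, the more downhill the earlier the saddle point, as the Hammond postulate. Over the steps of this step's class the bond in C3-C9's place is the further along at the saddle point in 63 of every 100, the one in O7-C2's place in 0; in 37 the two are level or no call can be made; in this step C3-C9 is the further along. A next step of this step's class has 7 points to allow for around the class's median: eight of ten or more of its steps keep within that; less far the more downhill that next step is.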